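Two bonds have to be made, and the labels in this drawing show which: `C=CC[N+:2](=[CH2:7])[O-:6].CS[C:8]#[CH:1]>>C=CC[N:2]1[CH2:7][CH:1]=[C:8](SC)[O:6]1`. As drawn, from left to right, this step is a 1,3-dipolar cycloaddition of a nitrone to an alkyne. The new bonds are C7-C1 and O6-C8. The nitrone is `C=CC[N+:2](=[CH2:7])[O-:6]`. Its N2 carries the positive formal charge, is double-bonded to C7 and single-bonded to O6, and O6 carries the negative formal charge. C7 is a methylene end with two hydrogens, and an allyl group is the remaining substituent on N2. The alkyne is `[CH:1]#[C:8]SC`, a terminal alkyne with its hydrogen on C1 and a methylthio group attached through sulfur to C8. The product is `C=CC[N:2]1[CH2:7][CH:1]=[C:8](SC)[O:6]1`, which has no formal charges. In it, C7-N2 drops to a single bond, and C1-C8, a triple bond in the alkyne, is a double bond. The product contains a five-membered ring, which runs N2, C7, C1, C8, O6 and back to N2. Every barrier here is an electronic energy at B3LYP-D3(BJ)/def2-SVP; the geometries are those optimised in the gas phase, and a solvent model enters by single-point energies on them; barriers are heights above the separated molecules. This step has a barrier of 5.1 kcal/mol in the gas phase and one of 8.7 kcal/mol in a conductor-like polarizable continuum model of acetonitrile: the change of medium shifts the barrier by +3.6 kcal/mol. Looking at all 473 counted steps of this class, the median shift of the barrier is +3.8 kcal/mol; eight of ten lie between +2.3 kcal/mol and +5.1 kcal/mol; this step is one of the counted; it lies within that span. For a further step that belongs to this class, its barrier in the gas phase plus 3.8 kcal/mol stands for the one in the conductor-like model of acetonitrile; the margin on that is 1.5 kcal/mol, the farthest that the span runs from its median; that margin is on the change of medium alone. Carried out on this step, the rule gives 5.1 kcal/mol plus 3.8 kcal/mol, that is 8.9 kcal/mol; the calculation in the conductor-like model of acetonitrile gives 8.7 kcal/mol, and that leaves 0.2 kcal/mol, inside the margin; without the 3.8 kcal/mol of the rule the gap is 3.6 kcal/mol.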